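A: Start with the drawing. `CC(C)[N:6]1[C:9](=[O:4])[C:3](=O)[CH:1]=[C:10]1c1ccccc1>>CC(C)/[N:6]=[C:10](\c1ccccc1)[CH:1]=[C:3]=O.[C-:9]#[O+:4]` is the isopropyl member. The ring of `CC(C)[N:6]1[C:9](=[O:4])[C:3](=O)[CH:1]=[C:10]1c1ccccc1` has five atoms. N6 carries the isopropyl group, C10 carries a phenyl group, and C9 and C3 are adjacent carbonyl carbons.

B: And what must happen to that ring?

A: Two bonds break, N6-C9 and C9-C3, and C9 leaves with O4 as carbon monoxide. N6-C10 rises to a double bond, C1-C10 drops to a single bond, C3-C1 rises to a double bond, and C9-O4 rises to a triple bond.

B: What is the one change?

A: The other member is `[O:2]=[C:3]1[CH:1]=[C:10](c2ccccc2)[N:6](c2ccccc2F)[C:9]1=[O:4]`, with a 2-fluorophenyl group on N6. The change therefore sits directly on an atom that loses a bond.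

B: What would one expect from the structures?

A: The forecaster reasoned that isopropyl would leave the nitrogen lone pair available to the carbonyl at C9. It expected that stabilisation to be lost as N6-C9 stretched. The forecaster thought the 2-fluorophenyl group would draw part of the lone pair into its ring and weaken the bond to C9. It also expected that ring to help the new N6-C10 double bond by conjugation. The forecaster concluded that the aryl member would have the lower barrier, and it guessed the size of the gap.

B: Which member has the lower barrier?

A: Unless something else is named, an energy here is an electronic energy at ωB97M-V/def2-TZVP on geometries from B3LYP-D3(BJ)/def2-SVP in the gas phase, and a barrier is counted from the minimum at the reactant end of the path. The blind forecast that the 2-fluorophenyl member would have the lower barrier holds: the barrier in electronic energy above the minimum at the reactant end of the path at ωB97M-V/def2-TZVP//B3LYP-D3(BJ)/def2-SVP in the gas phase for the isopropyl member, 43.2 kcal/mol, is higher than that for the 2-fluorophenyl member, 39.7 kcal/mol.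

B: How wide is the gap?

A: The barrier in electronic energy above the minimum at the reactant end of the path at ωB97M-V/def2-TZVP//B3LYP-D3(BJ)/def2-SVP in the gas phase of the 2-fluorophenyl member lies 3.5 kcal/mol below that of the isopropyl member. The blind forecast of 2.5 kcal/mol for the gap by which the 2-fluorophenyl member would lie below the other, both barriers taken in electronic energy above the minimum at the reactant end of the path at ωB97M-V/def2-TZVP//B3LYP-D3(BJ)/def2-SVP in the gas phase, came out 1.0 kcal/mol too small, which counts as a hit.

B: Now the saddle points. How far have N6-C9 and C9-C3 come in each member?

A: Bond orders are Wiberg bond orders in the IAO basis, at B3LYP-D3(BJ)/def2-SVP. The two members are about the same in the mean share of their change in bond order that the two breaking bonds have made, the share of its change in bond order that N6-C9 has made, the share of its change in bond order that C9-C3 has made and the synchronicity, all at the transition state. Along the path, the transition state is late in both members.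

B: Where does each step end?

A: Each ring has opened and carbon monoxide has left, and the open product of the 2-fluorophenyl member is `O=C=C/C(=N/c1ccccc1F)c1ccccc1`. The reaction energy in electronic energy between the minima at the two ends of the path at ωB97M-V/def2-TZVP//B3LYP-D3(BJ)/def2-SVP in the gas phase for the isopropyl member, 28.1 kcal/mol, is higher than that for the 2-fluorophenyl member, 24.0 kcal/mol.

B: What do the barriers look like with the method used for the geometries?

A: The isopropyl member has a barrier for the isopropyl member of 44.8 kcal/mol in electronic energy above the minimum at the reactant end of the path at B3LYP-D3(BJ)/def2-SVP in the gas phase. The 2-fluorophenyl member has a barrier for the 2-fluorophenyl member of 40.6 kcal/mol in electronic energy above the minimum at the reactant end of the path at B3LYP-D3(BJ)/def2-SVP in the gas phase.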